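A: One question for this step: how close do the reacting atoms stand at the saddle point, and what does reaching it cost?

B: Show me the structures.

A: Here they are: `c1ccc(cc1[C@@H]1N(C(=O)CS1)c1c(cccc1)OC)C(N(C[CH:4]=[CH2:7])CC=C)=O.c1(F)ccc([C:6]#[N+:5][O-:1])cc1>>c1(C(N(CC=C)C[C@@H:4]2[O:1][N:5]=[C:6](c3ccc(cc3)F)[CH2:7]2)=O)cc([C@@H]2N(C(CS2)=O)c2ccccc2OC)ccc1`

B: What class of step is this?

A: This is a cycloaddition of a nitrile oxide to a terminal alkene.

B: Then read the bonds off the drawing.

A: C7-C6 forms between the terminal methylene carbon of the alkene and the carbon of the nitrile oxide. C4-O1 forms between the inner alkene carbon and the oxygen. C7-C4 drops to a single bond, and C6-N5 drops to a double bond. The product holds a new five-membered ring.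

B: What sits on the reacting atoms?

A: C6 carries the fluorophenyl ring. C7 carries two hydrogens. C4 carries one hydrogen and the methylene group that links it to the amide nitrogen. That nitrogen holds a second alkene arm, drawn the same in reactant and product. The sulfur-containing ring on the benzamide part is also drawn the same on both sides.

B: How long are C7-C6 and C4-O1 at the saddle point?

A: The optimised structure has 2.13 Å for C7-C6 and 2.25 Å for C4-O1 in the transition state.

B: And how far has each of these bonds changed there?

A: Here, charges and Wiberg bond orders were computed with GFN2-xTB. The forming bonds appear as C7-C6 with a bond order of 0.29 in the transition structure and C4-O1 with a bond order of 0.21.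

B: What about the bonds that lose order?

A: Those stand as C7-C4 with a bond order of 1.66, C6-N5 with a bond order of 2.06 and N5-O1 with a bond order of 1.38.

B: Which partner gives up charge?

A: In the calculation, the substrate has given up electron density at the transition state, and the fluorophenyl nitrile oxide has taken up electron density at the transition state.

B: Now the cost. How high is the step?

A: Here, the zero is the separated molecules, in gas-phase electronic energy. The coordinates and energies come from the neural network potential OrbMol v2. The potential was trained to match ωB97M-V/def2-TZVPD. A small network trained on related steps at the potential's target DFT level corrected both geometries and energies. This step has a barrier of 6.2 kcal/mol. The barrier is that of one starting conformer.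

B: And where does it finish?

A: The step comes with a reaction energy of -53.4 kcal/mol between the separated, relaxed molecules of both sides.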